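`C[C@@H](C=O)[c:1]1[n:7][s:4][c:9](=O)[o:8]1>>C[C@@H](C=O)[C:1]#[N+:7][S-:4].O=[C:9]=[O:8]`

`COC(OC)[C@H](C)[c:1]1[n:7][s:4][c:9](=O)[o:8]1>>COC(OC)[C@H](C)[C:1]#[N+:7][S-:4].O=[C:9]=[O:8]`

As drawn, from left to right, either reaction is a loss of carbon dioxide from a 1,3,4-oxathiazol-2-one to a nitrile sulfide.

The ring is the same in both reactions: five atoms, C1, N7, S4, C9 and O8, joined in that order and closed by the bond from O8 back to C1. C9 carries a carbonyl oxygen outside the ring, and C1 carries the side chain. Two bonds break, C1-O8 and S4-C9, and no new bond forms between atoms that were apart, so the ring opens into two fragments. C9-O8 rises to a double bond. C1-N7 is drawn as a triple bond in the product. N7-S4 stays in place, with a positive charge drawn on N7 and a negative charge on S4.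

The two members differ in one group on the side chain. In both, the carbon bonded to C1 holds a hydrogen and a methyl group. In the formyl member, that carbon also holds a formyl group. In the dimethoxymethyl member, it holds instead a dimethoxymethyl group, one carbon bearing a hydrogen and two methoxy groups. Either group stands on the atom next to C1, and none of its atoms is a reacting atom. Each reaction gives carbon dioxide, built from C9, O8 and the carbonyl oxygen, and a nitrile sulfide that keeps the whole side chain on C1.

For either member a barrier is the height above the reactant at its lowest located minimum; no structure is optimised anew for the other kind of energy: geometries and harmonic frequencies are those of B3LYP-D3(BJ)/def2-SVP; two barriers that lie 1.0 kcal/mol or less apart count as too close to call; the level B3LYP-D3(BJ)/def2-SVP and the gas phase apply to every barrier here; the zero-point-corrected energy is the electronic energy plus the zero-point energy of the harmonic vibrations.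

The barriers in electronic energy are 33.4 kcal/mol for the formyl member and 31.0 kcal/mol for the dimethoxymethyl member: the dimethoxymethyl member has the lower barrier, by 2.4 kcal/mol.

The formyl member's barrier stands at 31.2 kcal/mol and the dimethoxymethyl member's at 29.0 kcal/mol in the zero-point-corrected energy, a gap of 2.2 kcal/mol with the dimethoxymethyl member as the lower.

The change from electronic energy to the zero-point-corrected energy moves the formyl member's barrier by -2.2 kcal/mol and the dimethoxymethyl member's by -2.0 kcal/mol; the gap between the two, counted as the dimethoxymethyl member's barrier less the formyl member's, changes from -2.4 kcal/mol to -2.2 kcal/mol, by 0.2 kcal/mol.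

For the 189 pairs counted in this class, which 157 reactions make up, a barrier's move has a median size of 2.1 kcal/mol, a gap's move one of 0.1 kcal/mol, and eight of ten gaps move by no more than 0.1 kcal/mol; among the 73 pairs with a called gap in electronic energy the order is the same in the zero-point-corrected energy for 69, the other way round for none and too close to call for 4; this pair is among those counted.

Where a further pair of the class comes in, the gap in electronic energy stands for the gap in the zero-point-corrected energy, give or take 0.1 kcal/mol in eight cases of ten; a single barrier is another matter: its median move, 2.1 kcal/mol, is at least twice the gap's, 0.1 kcal/mol; what is counted is what the change of the kind of energy does to a pair's gap, not the error of the harmonic treatment.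

Worked on this pair: a move of 0.2 kcal/mol, beyond the allowance of 0.1 kcal/mol; the pair's order holds: the dimethoxymethyl member has the lower barrier in electronic energy and in the zero-point-corrected energy.

How often such an estimate holds was counted on some computed cases of the class; for further cases it may hold less often.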